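`C[C:6](C)=[N+:5](C1CC1)[BH3-:8]>>C[CH:6](C)[N:5](C1CC1)[BH2:8]`

`COc1ccc([N+:5]([BH3-:8])=[C:6](C)C)cc1>>COc1ccc([N:5]([BH2:8])[CH:6](C)C)cc1`

Read from left to right, both reactions drawn here are of one class: each is a hydride shift from boron to carbon in the Lewis adduct of a borane and an imine.

The same in both reactions is the reacting core. N5 is joined by a double bond to C6, which bears two methyl groups, and by a single bond to B8, which bears three hydrogens, H8 among them. As drawn, each molecule is neutral overall, with a formal plus charge on N5 and a formal minus charge on B8. In the cyclopropyl member and the 4-methoxyphenyl member alike, H8 passes from B8 to C6: the H8-C6 bond forms and the B8-H8 bond breaks. In the same step the C6-N5 bond drops to a single bond.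

The one group that is changed is the third substituent on N5. It is bonded to the atom that links C6 and B8, so it stands one atom away from both ends of the hydrogen shift. The cyclopropyl member carries there a three-membered carbon ring, joined through one ring carbon; the 4-methoxyphenyl member carries a benzene ring, with a methoxy group on the ring carbon opposite the point of attachment. Each product is a neutral molecule in which N5 has three single bonds: to C6, now the centre of an isopropyl group, to B8 with its two hydrogens, and to the changed group.

Two barriers that lie 1.0 kcal/mol or less apart count as too close to call; each structure is the one optimised at B3LYP-D3(BJ)/def2-SVP, whatever the level of its energy; for either member a barrier is the height above the reactant at its lowest located minimum; electronic energy and the gas phase apply to every barrier here.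

For the cyclopropyl member the barrier at B3LYP-D3(BJ)/def2-SVP is 25.4 kcal/mol, for the 4-methoxyphenyl member it is 26.4 kcal/mol; at 1.0 kcal/mol apart the two are too close to call.

The cyclopropyl member's barrier stands at 25.3 kcal/mol and the 4-methoxyphenyl member's at 26.6 kcal/mol at B3LYP-D3(BJ)/def2-TZVP: the cyclopropyl member has the lower barrier, by 1.3 kcal/mol.

From B3LYP-D3(BJ)/def2-SVP to B3LYP-D3(BJ)/def2-TZVP the cyclopropyl member's barrier moves by -0.1 kcal/mol and the 4-methoxyphenyl member's by +0.2 kcal/mol; taken as the 4-methoxyphenyl member's barrier less the cyclopropyl member's, the gap is +1.0 kcal/mol at B3LYP-D3(BJ)/def2-SVP and +1.3 kcal/mol at B3LYP-D3(BJ)/def2-TZVP, a move of 0.3 kcal/mol.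

With 130 pairs of 95 reactions of this class counted, the same change of level moves a barrier by 0.3 kcal/mol in the median and a pair's gap by 0.3 kcal/mol, sizes without sign; eight of ten gaps move by 0.5 kcal/mol or less; taken over the 83 pairs whose gap is called at B3LYP-D3(BJ)/def2-SVP: the same order at B3LYP-D3(BJ)/def2-TZVP in 80, the other order in none, too close to call in 3; this pair is among those counted.

Turning to a further pair of the class, take the gap at B3LYP-D3(BJ)/def2-SVP as the estimate of the gap at B3LYP-D3(BJ)/def2-TZVP, usually to within 0.5 kcal/mol; a barrier by itself moves by 0.3 kcal/mol in the median, no further than a gap (0.3 kcal/mol); these numbers leave aside how near either level comes to the truth.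

Here the gap moves by 0.3 kcal/mol, which is within the allowance of 0.5 kcal/mol; too close to call at B3LYP-D3(BJ)/def2-SVP, the pair's order is called at B3LYP-D3(BJ)/def2-TZVP: the cyclopropyl member has the lower barrier.

How often such an estimate holds was counted on some computed cases of the class; for further cases it may hold less often.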